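Which bonds have to be made and broken, named by their atom labels, in `N/[CH:7]=[C:8](/N)C[C:1](=O)[OH:2]>>N[C@@H:7]([OH:2])[C@:8]1(N)C[C:1]1=O`, and how high is the barrier of this step? A class here gathers steps in which the same bonds change; in this step a carbon-carbon bond forms, a carbon-oxygen bond forms, a carbon-oxygen bond breaks and a carbon-carbon double bond becomes a single bond; its fellow members are steps that start from one molecule, from a public data set, recomputed here. For the class it counts which bonds change and which of them share an atom, nothing else in the molecule; no member has more than 10 non-hydrogen atoms.

C1-C8 and C7-O2 have to be made, C1-O2 has to be broken, and C7-C8 drops to a single bond. The reactant is an open-chain carboxylic acid whose four carbons run from C7 through C8 and a methylene group to the acid carbon C1. C7 carries one hydrogen and an amino group, and a double bond joins it to C8. C8 carries a second amino group and the methylene group. C1 carries the carbonyl oxygen and the hydroxyl oxygen O2. At the saddle point the reacting atoms C1, O2, C7 and C8 form a ring of four atoms. The product is a ketone with a new three-membered ring made of C1, C8 and the methylene carbon, and the carbonyl group sits on C1 in that ring. C8 now bears its amino group and C7 as well as its two ring bonds. C7 stands outside the ring and now bears a hydrogen, an amino group and the hydroxyl group of O2. As drawn, C7 and C8 are stereocentres in the product, and the reactant has none.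

Barriers from the minimum at the reactant end of the path, in electronic energy, in the gas phase, on geometries optimised at B3LYP-D3(BJ)/def2-SVP. -0.2 kcal/mol: by so much this step's barrier moves from B3LYP-D3(BJ)/def2-SVP, 75.6 kcal/mol, to ωB97M-V/def2-TZVP, 75.4 kcal/mol. Eight of ten of the 125 steps of its class computed alike show a move between -1.9 kcal/mol and +3.1 kcal/mol, with a median of +0.1 kcal/mol: this step lies inside that span. The class's median move is small, +0.1 kcal/mol, so it is the allowance that counts; what carries over to a next step computed alike is the barrier at B3LYP-D3(BJ)/def2-SVP plus the class's median, with an allowance of 3.0 kcal/mol, as an estimate of the barrier at ωB97M-V/def2-TZVP: eight of ten or more of the counted steps lay inside. Left as it stands, this step's 75.6 kcal/mol at B3LYP-D3(BJ)/def2-SVP lies 0.2 kcal/mol from its barrier at ωB97M-V/def2-TZVP; the sum with the median, 75.7 kcal/mol, is 0.3 kcal/mol off, within the allowance; here the barrier at B3LYP-D3(BJ)/def2-SVP taken as it is lies nearer than the sum. This step is itself among the 125 steps counted.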